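Two bonds have to be made in `C=C[N:8]=[N+:2]=[N-:4].N#CC[CH:3]=[CH2:7]>>C=C[N:8]1[N:2]=[N:4][CH2:7][C@@H:3]1CC#N`: N8-C3 and N4-C7. As drawn, from left to right, this step is a 1,3-dipolar cycloaddition of an azide to an alkene. In the azide, N8 carries the vinyl group, N2 stands in the middle of the chain of three nitrogens, and N4 is its terminal atom. In the alkene, C3 carries the cyanomethyl group and C7 is the methylene end. N8 therefore ends up on the substituted carbon and N4 on the methylene carbon. No bond is drawn as breaking, yet two drawn double bonds are affected: C3-C7 drops to a single bond, and N8-N2 drops to a single bond. The drawn product holds a five-membered ring of N8, N2, N4, C7 and C3, with the vinyl group still on N8 and the cyanomethyl group still on C3.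

The saddle point and the minima on both sides were optimised at B3LYP-D3(BJ)/def2-SVP in the gas phase. At the saddle point the reacting atoms form a ring of five atoms. Every other level here is a single-point energy on those same structures. Two questions are open. How high is the barrier at the level of the optimisation itself? And what barrier does each of the other levels assign to this saddle point?

The setting, unless another is named: electronic energy, B3LYP-D3(BJ)/def2-SVP, the gas phase, with a barrier measured from the separated molecules. For the saddle point as optimised, the calculation arrives at a barrier of 12.6 kcal/mol at B3LYP-D3(BJ)/def2-SVP in the gas phase, in electronic energy, above the separated molecules. The single points begin with a barrier of 17.3 kcal/mol at B3LYP/6-31G(d)//B3LYP-D3(BJ)/def2-SVP in the gas phase, in electronic energy, above the separated molecules. A change of basis set then brings a barrier of 19.1 kcal/mol at B3LYP/def2-SVP//B3LYP-D3(BJ)/def2-SVP in the gas phase, in electronic energy, above the separated molecules. With the dispersion term included once more, the next entry is a barrier of 16.5 kcal/mol at B3LYP-D3(BJ)/def2-TZVP//B3LYP-D3(BJ)/def2-SVP in the gas phase, in electronic energy, above the separated molecules. Another functional and basis set provide a barrier of 18.0 kcal/mol at M06-2X/6-311+G(d,p)//B3LYP-D3(BJ)/def2-SVP in the gas phase, in electronic energy, above the separated molecules. The final level yields a barrier of 19.2 kcal/mol at ωB97M-V/def2-TZVP//B3LYP-D3(BJ)/def2-SVP in the gas phase, in electronic energy, above the separated molecules.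

Now the reaction energies, taken in the same sequence. The optimised minima give a -30.3 kcal/mol reaction energy at B3LYP-D3(BJ)/def2-SVP in the gas phase, in electronic energy, between the separate, relaxed molecules of the two sides. The single points on those minima start with a -26.5 kcal/mol reaction energy at B3LYP/6-31G(d)//B3LYP-D3(BJ)/def2-SVP in the gas phase, in electronic energy, between the separate, relaxed molecules of the two sides. Next stands a -24.1 kcal/mol reaction energy at B3LYP/def2-SVP//B3LYP-D3(BJ)/def2-SVP in the gas phase, in electronic energy, between the separate, relaxed molecules of the two sides. The following entry is a -24.4 kcal/mol reaction energy at B3LYP-D3(BJ)/def2-TZVP//B3LYP-D3(BJ)/def2-SVP in the gas phase, in electronic energy, between the separate, relaxed molecules of the two sides. Then comes a -33.6 kcal/mol reaction energy at M06-2X/6-311+G(d,p)//B3LYP-D3(BJ)/def2-SVP in the gas phase, in electronic energy, between the separate, relaxed molecules of the two sides. The sequence closes with a -32.8 kcal/mol reaction energy at ωB97M-V/def2-TZVP//B3LYP-D3(BJ)/def2-SVP in the gas phase, in electronic energy, between the separate, relaxed molecules of the two sides.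

How far does each barrier stand from the one at the level of the optimisation? Beginning with the same single point as before, in electronic energy in the gas phase, the change from B3LYP-D3(BJ)/def2-SVP to B3LYP/6-31G(d)//B3LYP-D3(BJ)/def2-SVP raises the barrier, counted from the separated molecules, by 4.7 kcal/mol. As for the dispersion term, at B3LYP-D3(BJ)/def2-SVP, in electronic energy, the D3(BJ) dispersion term lowers the barrier, counted from the separated molecules, by 6.5 kcal/mol. Next in the sequence, in electronic energy in the gas phase, the change from B3LYP-D3(BJ)/def2-SVP to B3LYP-D3(BJ)/def2-TZVP//B3LYP-D3(BJ)/def2-SVP raises the barrier, counted from the separated molecules, by 3.9 kcal/mol. For the level after that, in electronic energy in the gas phase, the change from B3LYP-D3(BJ)/def2-SVP to M06-2X/6-311+G(d,p)//B3LYP-D3(BJ)/def2-SVP raises the barrier, counted from the separated molecules, by 5.4 kcal/mol. Lastly, in electronic energy in the gas phase, the change from B3LYP-D3(BJ)/def2-SVP to ωB97M-V/def2-TZVP//B3LYP-D3(BJ)/def2-SVP raises the barrier, counted from the separated molecules, by 6.6 kcal/mol.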